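The step to follow is `[CH:7]#[N+:1][O-:9].CC[C:6](C(F)F)=[O:8]>>CC[C@:6]1(C(F)F)[O:9][N:1]=[CH:7][O:8]1`. C6 is a carbonyl carbon, doubly bonded to O8, and it carries an ethyl group and a difluoromethyl group, whose two fluorine atoms stand on the carbon next to C6. C7, at the other end of the reaction, carries one hydrogen and is triply bonded to N1. N1 holds the formal positive charge and is bonded to O9, which holds the formal negative charge. The step drawn here, read from left to right, is a 1,3-dipolar cycloaddition of a nitrile oxide to a carbonyl group. Partner A is `[CH:7]#[N+:1][O-:9]`, which bears N1, C7 and O9, and partner B is `CC[C:6](=[O:8])C(F)F`, which bears C6 and O8.

Two bonds have to form, C7-O8 and O9-C6, so a ring of five atoms closes: C6, O9, N1, C7 and O8. In the drawn product O8-C6 has dropped to a single bond, and C7-N1 is a double bond. The open questions start at the saddle point. How long are the new bonds there, and how far has each one come? Charges are IAO charges and bond orders are Wiberg bond orders in the IAO basis, at B3LYP-D3(BJ)/def2-SVP. The transition state has C7-O8 at 1.95 Å and O9-C6 at 2.14 Å at the transition state. The closed ring has C7-O8 measuring 1.35 Å at the product end of the path and O9-C6 measuring 1.43 Å.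

In terms of bonding, the bond order of C7-O8 at the transition state, 0.33, and that of O9-C6, 0.28, are about the same. C7-O8 has made 30% of its change in bond order at the transition state, and O9-C6 has made 29% of its change in bond order. C7-O8 and O9-C6 are about equally far along at the transition state. The bonds already present in the partners stand at a C7-N1 bond order of 2.20 at the transition state, an O8-C6 bond order of 1.54 and an N1-O9 bond order of 1.33. Where does this point lie between the two ends of the path? On average the two forming bonds stand at 30% of their change in bond order, and this is an early transition state. Along the path the bonds change in one stage.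

Which partner gives electrons as the ring closes? Partner A has given up 0.06 e of charge at the transition state, and partner B has taken up 0.06 e of charge at the transition state. The carbon end of partner A runs from C7 with a charge of -0.16 e at the reactant end of the path to C7 with a charge of 0.01 e at the transition state. On the side of the frontier orbitals, the gap from the HOMO of partner B to the LUMO of partner A at B3LYP-D3(BJ)/def2-SVP, 7.8 eV, is larger than the gap from the HOMO of partner A to the LUMO of partner B at B3LYP-D3(BJ)/def2-SVP, 6.1 eV.

That leaves the energy: how high is the climb, and where does the step end? Unless something else is named, barriers are counted from the complex of the two partners and given in enthalpy, in the gas phase, at ωB97M-V/def2-TZVP//B3LYP-D3(BJ)/def2-SVP. The calculation gives a barrier of 18.2 kcal/mol above the complex of the two partners, in enthalpy at ωB97M-V/def2-TZVP//B3LYP-D3(BJ)/def2-SVP in the gas phase. The step ends with a -33.1 kcal/mol reaction energy between the minima at the two ends of the path, in enthalpy at ωB97M-V/def2-TZVP//B3LYP-D3(BJ)/def2-SVP in the gas phase.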